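`c1csc([C:1]#[N+:2][O-:3])c1.CC(=O)[C:6]#[CH:9]`

Notes to self on what "the barrier" of one saddle point means. The ring to keep in mind has five atoms: C1, N2 and O3 from one molecule, C6 and C9 from the other. The step as drawn: `c1csc([C:1]#[N+:2][O-:3])c1.CC(=O)[C:6]#[CH:9]>>CC(=O)[c:6]1[o:3][n:2][c:1](-c2cccs2)[cH:9]1`. The step drawn here, read from left to right, is a 1,3-dipolar cycloaddition of a nitrile oxide to an alkyne.

Reading the left side: C1 carries the thiophene ring and has a triple bond to the positively charged N2, which holds the negatively charged O3. In the partner, C6 and C9 share a triple bond, C6 carries the acetyl group, and C9 carries a hydrogen. On the right side, C1-C9 forms and O3-C6 forms, and these two new bonds close a five-membered ring. The thiophene ring stays on C1 and the acetyl group stays on C6. Every atom of both molecules ends up in the one product.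

So how high is the saddle point above the two separated molecules? What becomes of that figure when the kind of energy changes? What becomes of it when the level of theory changes, and when a solvent model is switched on?

The level is ωB97M-V/def2-TZVP//B3LYP-D3(BJ)/def2-SVP in the gas phase, the energies are given in electronic energy and a barrier is counted from the separated molecules, unless something else is named. In the calculation, the step has an 11.4 kcal/mol barrier at ωB97M-V/def2-TZVP//B3LYP-D3(BJ)/def2-SVP in the gas phase, in electronic energy, above the separated molecules.

Now the kinds of energy, one at a time, all for the same saddle point. With zero-point energy, the step shows an 11.8 kcal/mol barrier at ωB97M-V/def2-TZVP//B3LYP-D3(BJ)/def2-SVP in the gas phase, in electronic energy with zero-point energy, above the separated molecules. Enthalpy is the next kind, with an 11.6 kcal/mol barrier at ωB97M-V/def2-TZVP//B3LYP-D3(BJ)/def2-SVP in the gas phase, in enthalpy, above the separated molecules.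

Free energy comes next, and the step has a 23.6 kcal/mol barrier at ωB97M-V/def2-TZVP//B3LYP-D3(BJ)/def2-SVP in the gas phase, in free energy (harmonic, 1 atm), above the separated molecules. Treating the low modes after Grimme, the step has a 24.9 kcal/mol barrier at ωB97M-V/def2-TZVP//B3LYP-D3(BJ)/def2-SVP in the gas phase, in free energy (low modes after Grimme, 1 atm), above the separated molecules.

The standard state of a free energy for a dissolved species is the fixed reference concentration, the same for every species, at which that free energy is counted. With that changed, the low-mode treatment gives a 23.0 kcal/mol barrier at ωB97M-V/def2-TZVP//B3LYP-D3(BJ)/def2-SVP in the gas phase, in free energy (low modes after Grimme, 1 M), above the separated molecules.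

Back to bare electronic energy, and on to other levels with the geometries held. Side by side, one set of structures, the saddle point and the minima on both sides as optimised at B3LYP-D3(BJ)/def2-SVP, gives a barrier in electronic energy above the separated molecules in the gas phase of 7.1 kcal/mol at B3LYP-D3(BJ)/def2-SVP, 10.9 kcal/mol at B3LYP/6-31G(d), 12.7 kcal/mol at M06-2X/6-311+G(d,p), 12.4 kcal/mol at ωB97X-D/6-311+G(d,p) and 11.4 kcal/mol at ωB97M-V/def2-TZVP.

Solvent models come last. For the first medium, going from the gas phase to the SMD (solvation model based on density) continuum model of acetonitrile at B3LYP-D3(BJ)/def2-SVP, in electronic energy, raises the barrier, counted from the separated molecules, by 1.1 kcal/mol. For the second, going from the gas phase to the SMD (solvation model based on density) continuum model of toluene at B3LYP-D3(BJ)/def2-SVP, in electronic energy, raises the barrier, counted from the separated molecules, by 1.3 kcal/mol.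

Where does the step lead? The step has a -75.5 kcal/mol reaction energy at B3LYP-D3(BJ)/def2-SVP in the gas phase, in electronic energy, between the minima at the two ends of the path. It also has a -81.8 kcal/mol reaction energy at ωB97M-V/def2-TZVP//B3LYP-D3(BJ)/def2-SVP in the gas phase, in electronic energy, between the minima at the two ends of the path.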